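Let us begin with what the forecaster had in front of it: the structures, the bonds that change, the level and the medium, and none of the calculation's numbers. We put the same drawing on the board: `C(Nc1scc(n1)-[c:4]1[cH:6][c:7](OC)ccc1OC)(c1c(Cl)ccc(c1)[N+](=O)[O-])=O.[CH3:2]>>[C:7]1(=CC=C([C:4](c2csc(NC(=O)c3c(Cl)ccc(c3)[N+](=O)[O-])n2)[C@@H:6]1[CH3:2])OC)OC`. The step is an attack of a small carbon radical on a carbon of a six-membered aromatic ring.

Let us read the labels. C6 is the ring carbon that carries hydrogen, with C4 on one side bearing the thiazole ring and C7 on the other bearing a methoxy group. The methyl carbon is C2, and the new bond C6-C2 forms. In the product as drawn, C4-C6 and C7-C6 drop to single bonds, and the radical centre sits on C4.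

The forecaster reasoned that addition at C6 would put spin on C4, on C7 and on the ring carbon para to C6. It thought spin at C4 would spread into the thiazole ring, and it expected the methoxy group on C7 to give a small extra stabilisation. The forecaster judged that the two groups beside C6 would impose only a small penalty on a methyl approaching nearly perpendicular to the ring. It expected dispersion with so large a substrate to help the transition state a little. The barrier should then be somewhat lower than for an unsubstituted arene. The forecaster reasoned that a reactive methyl radical should give an early transition state, with the attacking carbon distant from C6.

Now we turn to the calculation. Barriers count from the separate molecules, as gas-phase electronic energy. Both energies and geometries were computed with the neural network potential OrbMol v2.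

The climb to the transition state comes out as a 7.1 kcal/mol barrier. The blind guess of 7.5 kcal/mol for the barrier lies 0.4 kcal/mol over the calculated value. For the step as a whole we note a reaction energy that comes to -19.0 kcal/mol between the isolated, relaxed molecules of the two sides. The path was followed from one starting conformer.

Then we look at the two ring bonds at C6. On the board we write C4-C6 measuring 1.40 Å in the path's first minimum, C4-C6 measuring 1.42 Å at the transition state and C4-C6 measuring 1.51 Å at the end of the path. Beside that goes C7-C6 measuring 1.38 Å in the path's first minimum, C7-C6 measuring 1.41 Å in the transition structure and C7-C6 measuring 1.49 Å in the path's last minimum.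

Now the new bond itself. The product shows a C6-C2 distance of 1.55 Å at the product end of the path, and the saddle point shows C6-C2 at 2.21 Å at the transition state. The forecast of 2.30 Å for C6-C2 is 0.09 Å longer than the calculated value. The potential imitates ωB97M-V with def2-TZVPD. One shift fitted to DFT on similar steps raised the energy of the separated reactants by four tenths of a kcal/mol.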